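Of the two new bonds in this step, which one comes on first? Here is the reaction as drawn: `Br[C:7]#[CH:1].C[B:6](Cl)[Cl:3]>>C[B:6](Cl)/[CH:1]=[C:7](/Br)[Cl:3]`. As drawn, from left to right, this step is a haloboration of an alkyne, boron and the halogen adding to one side over four centres. Partner A is `[CH:1]#[C:7]Br`, which bears C1 and C7, and partner B is `C[B:6](Cl)[Cl:3]`, which bears Cl3 and B6.

Read the drawing with me. C1 carries the hydrogen of the alkyne and C7 carries the bromine, while B6 holds a methyl group and two chlorines, one of them Cl3. What has to happen? Two bonds form, C1-B6 and C7-Cl3, and one breaks, B6-Cl3. C1-C7, triple on the left, is double on the right. So Cl3 has to travel from boron to carbon, and boron takes its place on the neighbouring carbon.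

Bond orders are Wiberg bond orders in the IAO basis and charges are IAO charges, at B3LYP-D3(BJ)/def2-SVP. Now you can ask the real questions: what does the saddle point look like, and which partner gives up charge?

Take the geometry. The optimised structure has C1-B6 at 1.70 Å and C7-Cl3 at 2.54 Å and B6-Cl3 at 1.95 Å at the transition state. How far has each bond come at that point? C1-B6 has covered 63% of the way to its product bond order, and C7-Cl3 has covered 18% of the way to its product bond order. For the bond being broken, B6-Cl3 has covered 35% of the way to its product bond order.

So back to my opening question. The bond order of C7-Cl3 at the transition state, 0.19, is smaller than that of C1-B6, 0.67, and along the path C7-Cl3 lags behind C1-B6. What about the breaking bond? Along the path B6-Cl3 and C7-Cl3 change together.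

Where on the path are we? The saddle point is early, and the path runs in one stage.

And the charge? Partner A has given up 0.33 e of charge at the transition state, and partner B has taken up 0.33 e of charge at the transition state. Look at Cl3: the calculation has a charge of -0.06 e on Cl3 at the reactant end of the path and a charge of -0.21 e on Cl3 at the transition state.

Now, what does all this cost? The setting, unless another is named: electronic energy, M06-2X/def2-TZVP//B3LYP-D3(BJ)/def2-SVP, the gas phase, with a barrier measured from the complex of the two partners. The calculation puts the step at a 25.6 kcal/mol barrier at M06-2X/def2-TZVP//B3LYP-D3(BJ)/def2-SVP in the gas phase, in electronic energy, above the complex of the two partners.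

What does it take to bend each partner into shape? The electronic distortion energy of partner A at B3LYP-D3(BJ)/def2-SVP in the gas phase, 16.8 kcal/mol, is smaller than that of partner B, 25.8 kcal/mol.

And where does the step end? It ends with a -15.6 kcal/mol reaction energy at M06-2X/def2-TZVP//B3LYP-D3(BJ)/def2-SVP in the gas phase, in electronic energy, between the minima at the two ends of the path.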